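What could a forecaster know here? It could see the two structures and which bonds change, and it could see no number. The reaction as drawn is `N(C)(CC[C@@H]1CN(C(=O)c2c(N(C)C)c[n:1]cc2O1)C)C.O=C([CH2:5][Cl:4])NC>>c12c(c[n+:1](cc1N(C)C)[CH2:5]C(=O)NC)O[C@@H](CN(C)C2=O)CCN(C)C.[Cl-:4]`. The step is an SN2 attack on an alkyl halide by the ring nitrogen of a pyridine-type heteroarene. The chloroacetamide bears Cl4 on C5, the methylene carbon next to the amide carbonyl, and N1 is the ring nitrogen of the substrate. N1-C5 forms and C5-Cl4 breaks. The products are a cation with its positive charge on N1 and a chloride anion.

What would such a step cost? The forecaster reasoned that two neutral molecules parting into opposite charges should pay dearly for it. The forecaster argued that the amide carbonyl should activate C5. It reasoned that the amide hydrogen could stay close to the departing chloride. To the forecaster, N1 would be an ordinary nucleophile of the pyridine kind. The forecaster weighed these points against each other and guessed one figure for the barrier. What about the two bonds at the transition state? The forecaster expected C5-Cl4 to be stretched beyond its normal length, with strong ionic character. It expected N1-C5 to be clearly longer than its final length.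

What has to be known now is how high the barrier stands. Behind structures and energies stands OrbMol v2, a neural network potential. Barriers count from the complex of both partners, as gas-phase electronic energy, unless said otherwise. For the step as drawn, the computation returns a 35.3 kcal/mol barrier. The blind guess of 25.0 kcal/mol for the barrier proved 10.3 kcal/mol too low. The path was traced from a single starting conformer.

Next comes the geometry around C5. What angle do N1, C5 and Cl4 make? The optimised geometry has an angle N1-C5-Cl4 of 172° in the transition state. How much bonding do the two changing bonds carry in that same picture? A measure has to be named for that question: GFN2-xTB provided both the charges and the Wiberg bond orders. The two values are an N1-C5 bond order of 0.39 in the transition structure and a C5-Cl4 bond order of 0.47.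

Against what should a stretched bond be judged? The two reference values are C5-Cl4 at 1.79 Å at the start of the path and N1-C5 at 1.47 Å at the end of the path. And how long are the two bonds at the top of the barrier? The optimised structure has an N1-C5 separation of 1.97 Å in the transition state. The guess of 2.00 Å for N1-C5 came out 0.03 Å too long. The bond to chlorine remains, with C5-Cl4 of length 2.32 Å in the transition structure. The guess of 2.35 Å for C5-Cl4 was 0.03 Å too long. The potential mimics ωB97M-V/def2-TZVPD.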